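B: How long is the forming bond at the transition state, and what is the barrier?

A: Start from the drawing: `[CH2:1]C(C)(C)C1C(c2c(C(=O)C=1C)cccc2)=O.C(#N)[CH:7]=[CH2:6]>>c1cc2c(cc1)C(=O)C(=C(C([CH2:1][CH2:6][CH:7]C#N)(C)C)C2=O)C`

B: What sits on the reacting atoms?

A: C1 is a methylene carbon with an unpaired electron. Its neighbour is a carbon bearing two methyl groups, and that carbon is joined to a ring. The ring has six atoms, two of them carbonyl carbons, and it is fused to a benzene ring. In the acrylonitrile, C6 is the methylene end of the alkene and C7 carries the cyano group.

B: What kind of step is this?

A: In kind, the step is an addition of a carbon radical to an alkene bearing an acceptor group.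

B: Which bonds change?

A: C1-C6 forms and C6-C7 becomes a single bond. In the product, the unpaired electron sits on C7, beside the cyano group.

B: At the transition state, how far apart are C1 and C6, and what has become of C6-C7?

A: The saddle point shows C1-C6 of length 2.33 Å in the transition state and C6-C7 at 1.35 Å at the transition state. The acrylonitrile has C6-C7 measuring 1.33 Å at the path's reactant end. Beside these stand C6-C7 at 1.49 Å at the path's product end and C1-C6 at 1.54 Å at the path's product end.

B: Now the energies. What are they based on?

A: Here, the scale is gas-phase free energy (298 K, 1 atm, Grimme's treatment of low modes), from the complex of both partners. OrbMol v2 (a neural network potential) gave both geometries and energies.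

B: How high is the climb?

A: The addition of C1 to C6 has a barrier of 8.1 kcal/mol. Just one starting arrangement and conformer of the partners was followed.

B: And the product side?

A: For the whole step, the calculation finds a reaction energy of -23.6 kcal/mol between the path's two minima. The potential aims to copy ωB97M-V with def2-TZVPD.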